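Let us write the reaction on the board: `N(c1c(ccc(F)c1)Oc1ccccc1)c1sn[c:3](c1C#N)[O-:6].C[CH2:1][Br:2]>>c1ccc(Oc2ccc(F)cc2Nc2sn[c:3]([O:6][CH2:1]C)c2C#N)cc1.[Br-:2]`.

On seeing these structures, the forecaster reasoned that the exocyclic oxygen O6 would attack C1 from the rear and expel bromide. It reasoned that the negative charge on O6 would spread into the ring nitrogen and, mistakenly, that it would spread into the cyano group, which is only cross-conjugated with O6 and stabilises the charge mainly by induction. The forecaster concluded that O6 should be a much weaker nucleophile than a simple alkoxide or a phenoxide. It expected the methyl group on C1 to add a penalty. The forecaster assumed that attraction between ion and dipole would pull the two partners together. That attraction should keep the electronic saddle point only slightly above the separated species. The forecaster argued that joining two molecules into one should add a cost in entropy and translation on top. The forecaster expected a fairly central to somewhat late transition state because the nucleophile would be weak and stabilised. It expected a clear stretch of C1-Br2, and it expected O6-C1 to remain long.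

Now we look at what is drawn. The drawing shows a halide displacement at carbon by an aryloxide. In the reactants O6 stands on the ring carbon C3 and bears the formal negative charge, while C1 of the bromoethane carries Br2. Between the two sides O6-C1 forms and C1-Br2 breaks.

The origin of both energies and geometries is OrbMol v2, a neural network potential. Values are gas-phase free energy (1 atm, 298 K, low modes treated after Grimme), measured from the separated molecules, where nothing else is named.

What does the step cost overall? We write down a reaction energy that comes to 1.5 kcal/mol between the separate, relaxed molecules of both sides. And how high is the transition state? The calculation gives a 17.9 kcal/mol barrier. The blind forecast of 18.0 kcal/mol for the barrier turned out 0.1 kcal/mol too high. The path started from a single starting conformer.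

What does the saddle point look like? Wiberg bond orders and charges are those of GFN2-xTB. The substrate has given up charge at the transition state, and the bromoethane has taken up charge at the transition state. The computed structure has O6-C1 with a bond order of 0.32 at the transition state and C1-Br2 with a bond order of 0.49. On the ring side we find C3-O6 with a bond order of 1.37.

Now the lengths, and we take the bond that breaks. The bromoethane shows a C1-Br2 separation of 1.98 Å at the path's start. Opposite it on the board we put a C1-Br2 distance of 2.53 Å at the saddle. The guess of 2.40 Å for C1-Br2 came out 0.13 Å too short.

And the bond that forms? The ether on the product side has O6-C1 of length 1.46 Å at the end of the path. In the optimised saddle point we read an O6-C1 distance of 2.00 Å in the transition structure. The forecast of 1.97 Å for O6-C1 ended up 0.03 Å too short. The potential imitates ωB97M-V with def2-TZVPD. The uphill reaction energy belongs to the gas phase, where nothing solvates the small halide ion; in a polar solvent such an alkylation as a rule runs downhill.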